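`N/[CH:5]=[C:4](\N)C[CH:1](O)[CH:7]=O`

Look at the ring of atoms in which the bonds change: C1, C4, C5 and C7, a ring of four at the saddle point. Let us see how you find it from the drawing. The reactant is `N/[CH:5]=[C:4](\N)C[CH:1](O)[CH:7]=O`. C1 carries the hydroxyl group and the aldehyde carbon C7. One methylene group links C1 to C4. C4 holds an amino group and is drawn with a double bond to C5, which bears the other amino group.

Now the product, `N[CH:5]([CH:7]=O)[C:4]1(N)C[CH:1]1O`. What has moved? The aldehyde group. C1-C7 breaks, and C7-C5 forms, so the formyl carbon ends up on C5. What does C1 do with the valence it has freed? C1-C4 forms. C1, the methylene carbon and C4 then make up a three-membered ring in the drawn product. C4-C5 drops to a single bond. You can write the whole step as `N/[CH:5]=[C:4](\N)C[CH:1](O)[CH:7]=O>>N[CH:5]([CH:7]=O)[C:4]1(N)C[CH:1]1O`.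

So much you can read from the structures. What you cannot read from them is the height of the climb. How high is the barrier at the level where the geometries were optimised? What do the two other levels give for the same stationary points? And how does the product end compare with the reactant end?

Before any energy, fix the convention: the level is B3LYP-D3(BJ)/def2-SVP in the gas phase and the energies are given in electronic energy, unless something else is named; a barrier is counted from the minimum at the reactant end of the path.

Take the barriers one level after another: the barrier in electronic energy above the minimum at the reactant end of the path in the gas phase, always with the saddle point and the minima on both sides as optimised at B3LYP-D3(BJ)/def2-SVP, comes to 37.9 kcal/mol at B3LYP-D3(BJ)/def2-SVP, 44.4 kcal/mol at M06-2X/def2-TZVP and 44.8 kcal/mol at ωB97M-V/def2-TZVP.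

Now the reaction energies, in the same order of levels. The geometry's own level yields an 11.9 kcal/mol reaction energy in electronic energy between the minima at the two ends of the path at B3LYP-D3(BJ)/def2-SVP in the gas phase. Next you have a 10.3 kcal/mol reaction energy in electronic energy between the minima at the two ends of the path at M06-2X/def2-TZVP//B3LYP-D3(BJ)/def2-SVP in the gas phase. The third value is an 11.0 kcal/mol reaction energy in electronic energy between the minima at the two ends of the path at ωB97M-V/def2-TZVP//B3LYP-D3(BJ)/def2-SVP in the gas phase.

How much does the barrier move when you leave the level of the geometry? Take the two changes in turn. For this saddle point, in electronic energy in the gas phase, the change from B3LYP-D3(BJ)/def2-SVP to M06-2X/def2-TZVP//B3LYP-D3(BJ)/def2-SVP raises the barrier, counted from the minimum at the reactant end of the path, by 6.5 kcal/mol. For the other change, in electronic energy in the gas phase, the change from B3LYP-D3(BJ)/def2-SVP to ωB97M-V/def2-TZVP//B3LYP-D3(BJ)/def2-SVP raises the barrier, counted from the minimum at the reactant end of the path, by 6.9 kcal/mol.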